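`Clc1ccc([CH:6]=[N+:4]=[N-:3])cc1.FC(F)(F)OC[C:5]#[CH:2]`

Let us look at what sits on the reacting atoms. C6 carries a hydrogen and a para-chlorophenyl ring and is bonded to N4, which is bonded to the end nitrogen N3. On the alkyne, C2 carries a hydrogen and C5 carries the trifluoromethoxymethyl group. We write the step on the board: `Clc1ccc([CH:6]=[N+:4]=[N-:3])cc1.FC(F)(F)OC[C:5]#[CH:2]>>FC(F)(F)OC[C:5]1=[CH:2][N:3]=[N:4][C@@H:6]1c1ccc(Cl)cc1`. The step drawn here, read from left to right, is a 1,3-dipolar cycloaddition of a diazo compound to an alkyne. Two bonds form, C6-C5 and N3-C2, the C6-N4 double bond becomes single, and a ring of five atoms closes, with a double bond between C5 and C2 and another between N3 and N4.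

What might we say from these drawings alone? The forecaster reasoned that C6 would be the nucleophilic end of the dipole. It reasoned that the group on the alkyne should pull through its oxygen and slightly lower the alkyne orbitals. The forecaster argued that placing C6 on the substituted carbon C5 would go against the usual orbital coefficients of a terminal alkyne. One would then expect a barrier above the intrinsic value for a simple alkyne. For the overall energy, the forecaster reasoned that two new sigma bonds and two double bonds should make the change downhill. The forecaster thought that the aryl conjugation would be lost at a tetrahedral C6, and that this should give some of the energy back.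

Now we fix our convention. Unless something else is named, barriers are counted from the separated molecules and given in electronic energy, in the gas phase, at ωB97M-V/def2-TZVP//B3LYP-D3(BJ)/def2-SVP. The calculation places the saddle point at a barrier of 12.3 kcal/mol at ωB97M-V/def2-TZVP//B3LYP-D3(BJ)/def2-SVP in the gas phase, in electronic energy, above the separated molecules. The blind forecast of 14.0 kcal/mol for the barrier in electronic energy above the separated molecules at ωB97M-V/def2-TZVP//B3LYP-D3(BJ)/def2-SVP in the gas phase was 1.7 kcal/mol too high, which counts as a hit.

Let us walk through the kinds of energy. With zero-point energy in the count, we have a barrier of 13.3 kcal/mol at ωB97M-V/def2-TZVP//B3LYP-D3(BJ)/def2-SVP in the gas phase, in electronic energy with zero-point energy, above the separated molecules. Enthalpy comes next, with a barrier of 12.9 kcal/mol at ωB97M-V/def2-TZVP//B3LYP-D3(BJ)/def2-SVP in the gas phase, in enthalpy, above the separated molecules. For free energy we write a barrier of 26.1 kcal/mol at ωB97M-V/def2-TZVP//B3LYP-D3(BJ)/def2-SVP in the gas phase, in free energy (harmonic, 1 atm), above the separated molecules.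

The treatment of low modes after Grimme gives each vibration an entropy between that of a harmonic oscillator and that of a free rotor, the softer the vibration the closer to the rotor, while zero-point energy and enthalpy stay harmonic. That treatment brings us to a barrier of 27.6 kcal/mol at ωB97M-V/def2-TZVP//B3LYP-D3(BJ)/def2-SVP in the gas phase, in free energy (low modes after Grimme, 1 atm), above the separated molecules. Now we change the standard state, and the harmonic treatment gives a barrier of 24.2 kcal/mol at ωB97M-V/def2-TZVP//B3LYP-D3(BJ)/def2-SVP in the gas phase, in free energy (harmonic, 1 M), above the separated molecules. The low-mode treatment there gives a barrier of 25.7 kcal/mol at ωB97M-V/def2-TZVP//B3LYP-D3(BJ)/def2-SVP in the gas phase, in free energy (low modes after Grimme, 1 M), above the separated molecules.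

From where do we count? The reactant end of the path is a minimum of its own, the complex of the two partners. Starting there, we find a barrier of 18.8 kcal/mol at ωB97M-V/def2-TZVP//B3LYP-D3(BJ)/def2-SVP in the gas phase, in electronic energy, above the complex of the two partners. In the free-energy count from that complex we find a barrier of 20.6 kcal/mol at ωB97M-V/def2-TZVP//B3LYP-D3(BJ)/def2-SVP in the gas phase, in free energy (low modes after Grimme, 1 M), above the complex of the two partners.

Where does the step lead? The step has a -55.5 kcal/mol reaction energy at ωB97M-V/def2-TZVP//B3LYP-D3(BJ)/def2-SVP in the gas phase, in electronic energy, between the separate, relaxed molecules of the two sides. The blind forecast of -47.0 kcal/mol for the reaction energy in electronic energy between the separate, relaxed molecules of the two sides at ωB97M-V/def2-TZVP//B3LYP-D3(BJ)/def2-SVP in the gas phase was 8.5 kcal/mol too high. The path has a -49.0 kcal/mol reaction energy at ωB97M-V/def2-TZVP//B3LYP-D3(BJ)/def2-SVP in the gas phase, in electronic energy, between the minima at the two ends of the path. We also note a -44.3 kcal/mol reaction energy at B3LYP-D3(BJ)/def2-SVP in the gas phase, in electronic energy, between the minima at the two ends of the path.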